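`Fc1ccc([C:1]#[N+:6][O-:5])cc1.c1csc([C:8]#[CH:3])c1>>Fc1ccc(-[c:1]2[n:6][o:5][cH:3][c:8]2-c2cccs2)cc1`

`Fc1ccc([C:1]#[N+:6][O-:5])cc1.FC(F)(F)[C:8]#[CH:3]>>Fc1ccc(-[c:1]2[n:6][o:5][cH:3][c:8]2C(F)(F)F)cc1`

Each of the two reactions drawn here, read from left to right, is a 1,3-dipolar cycloaddition of a nitrile oxide to an alkyne.

What stays the same in both reactions is the first reactant, para-fluorobenzonitrile oxide: a benzene ring with fluorine para to C1, and attached to it the chain C1, N6, O5, with C1 triply bonded to N6, a positive formal charge on N6 and a negative one on O5. The second reactant in each case is a terminal alkyne, in which C3 carries a hydrogen, C8 carries the substituent, and the two carbons are triply bonded to each other.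

In the 2-thienyl member and the trifluoromethyl member alike, two bonds form: C1-C8 and O5-C3. No bond is drawn as breaking; C1-N6 and C8-C3 are triple in the reactants and stand as ring bonds in the product. The atoms C1, N6, O5, C3 and C8 thereby close a five-membered ring.

The one group that is changed is the group on C8. In the 2-thienyl member it is a thiophene ring, joined to C8 through the ring carbon next to sulfur; in the trifluoromethyl member it is a carbon bearing three fluorine atoms. C8 gains a bond in C1-C8, so the changed group sits directly on a reacting atom.

Each product is an isoxazole, with the para-fluorophenyl group on C1, the changed group on the neighbouring C8, and hydrogen on C3, which is bonded to O5.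

The two barriers have the same kind of zero: the separated molecules; at 1.0 kcal/mol or less a gap counts as too close to call; the kind of energy and the medium stay the same throughout: electronic energy, in the gas phase; the energies at both levels rest on the geometries optimised at B3LYP-D3(BJ)/def2-SVP.

The 2-thienyl member's barrier stands at 20.9 kcal/mol and the trifluoromethyl member's at 13.3 kcal/mol at B3LYP/def2-SVP: the trifluoromethyl member has the lower barrier, by 7.6 kcal/mol.

At B3LYP-D3(BJ)/def2-SVP the calculation gives 10.3 kcal/mol for the 2-thienyl member and 6.7 kcal/mol for the trifluoromethyl member; the trifluoromethyl member's is the lower by 3.6 kcal/mol.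

With the change of level the 2-thienyl member's barrier moves by -10.6 kcal/mol and the trifluoromethyl member's by -6.6 kcal/mol; the trifluoromethyl member's barrier less the 2-thienyl member's makes a gap of -7.6 kcal/mol before the change and of -3.6 kcal/mol after, a move of 4.0 kcal/mol.

For the 342 pairs counted in this class, which 234 reactions make up, barriers move by 6.2 kcal/mol in the median, gaps by 0.4 kcal/mol, each taken without its sign; in eight of ten pairs the gap moves by 1.0 kcal/mol at most; of the 188 pairs with a called gap at B3LYP/def2-SVP the order is the same at B3LYP-D3(BJ)/def2-SVP for 162, the other way round for none and too close to call for 26; this pair is one of those counted.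

Should a further pair of this class come up, what the gap is at B3LYP/def2-SVP serves as the estimate at B3LYP-D3(BJ)/def2-SVP, and eight of ten stay within 1.0 kcal/mol of that; the barriers themselves move at least twice as far: 6.2 kcal/mol in the median against 0.4 kcal/mol; these numbers are on the change of level alone, not on how true either level is.

The gap of this pair moves by 4.0 kcal/mol, which lies beyond the 1.0 kcal/mol that covers eight cases of ten; and the order stands: the lower barrier is the trifluoromethyl member's at B3LYP/def2-SVP and at B3LYP-D3(BJ)/def2-SVP.

How often such an estimate holds was counted on some computed cases of the class; for further cases it may hold less often.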